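`CC[N+:5](=[CH2:6])[O-:7].N#CC[N:8]=[CH2:1]`

Notes to self on this one. Two bonds have to be made, C6-C1 and O7-N8, in `CC[N+:5](=[CH2:6])[O-:7].N#CC[N:8]=[CH2:1]>>CC[N:5]1[CH2:6][CH2:1][N:8](CC#N)[O:7]1`. Nothing is drawn as breaking outright. C6-N5 drops to a single bond, and C1-N8 drops to a single bond. The step drawn here, read from left to right, is a 1,3-dipolar cycloaddition of a nitrone to an imine. This way round is computed here as a rival to the other one; whether partners of these two kinds take it in an experiment is not said here. Partner A is `[CH2:6]=[N+:5]([O-:7])CC`, which bears N5, C6 and O7, and partner B is `[CH2:1]=[N:8]CC#N`, which bears C1 and N8.

Now the groups on the reacting atoms. N5 carries the ethyl group and N8 the cyanomethyl group, while C6 and C1 are both methylene ends. O7 is drawn with the formal negative charge and N5 with the formal positive one. In the product, O7 is bonded to both N5 and N8, and the ring has five members.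

Open questions: do the new bonds form in one go, or is there an intermediate on the way? Which of them changes first? Which partner gives electrons? What does it cost to bend each partner into shape?

Take the path itself. Along the path the bonds change in one stage. For the scale used on bonds, the bond orders are of Wiberg's kind, in the IAO basis and the charges are IAO charges, at B3LYP-D3(BJ)/def2-SVP. As for the sequence, along the path C6-C1 changes before O7-N8.

The geometry in question is the endo one. The optimised saddle point has C6-C1 at 1.85 Å and O7-N8 at 2.27 Å at the transition state. The product end has a C6-C1 distance of 1.54 Å at the product end of the path and an O7-N8 distance of 1.49 Å. How far has each bond come? C6-C1 has covered 61% of the way to its product bond order at the transition state, and O7-N8 has covered 34% of the way to its product bond order. And where does the saddle point lie between the two ends? The two forming bonds have made 47% of their change in bond order on average, and the saddle point is central. What moves in the reaction mode? The saddle point has a single imaginary frequency of 403i cm-1, and of the stretching of the two forming bonds in the imaginary mode, C6-C1 makes up 81%.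

Next, the direction of electron flow. Partner A has given up 0.15 e of charge at the transition state, and partner B has taken up 0.15 e of charge at the transition state. On the orbital side, the gap from the HOMO of partner B to the LUMO of partner A at B3LYP-D3(BJ)/def2-SVP, 7.1 eV, is larger than the gap from the HOMO of partner A to the LUMO of partner B at B3LYP-D3(BJ)/def2-SVP, 5.1 eV.

Energies from here on, and a convention to keep in mind: unless something else is named, an energy here is an electronic energy at ωB97M-V/def2-TZVP on geometries from B3LYP-D3(BJ)/def2-SVP in the gas phase, and a barrier is counted from the complex of the two partners. The bill for reshaping comes to 19.0 kcal/mol of electronic energy to distort partner A into its transition-state shape at B3LYP-D3(BJ)/def2-SVP in the gas phase. Its counterpart is 17.0 kcal/mol of electronic energy to distort partner B into its transition-state shape at B3LYP-D3(BJ)/def2-SVP in the gas phase. Against those two costs stands an electronic interaction energy of -22.4 kcal/mol between the two distorted partners at the transition state at B3LYP-D3(BJ)/def2-SVP in the gas phase.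

How high is the step, then? The calculation finds a 27.4 kcal/mol barrier in electronic energy above the complex of the two partners at ωB97M-V/def2-TZVP//B3LYP-D3(BJ)/def2-SVP in the gas phase. And where does it end? The computed profile closes with a 5.6 kcal/mol reaction energy in electronic energy between the minima at the two ends of the path at ωB97M-V/def2-TZVP//B3LYP-D3(BJ)/def2-SVP in the gas phase.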